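`C=CC[N+:5](=[CH2:7])[O-:6].C[Se][CH:4]=[CH2:3]`

Both reactions start from the shared partner `C=CC[N+:5](=[CH2:7])[O-:6]`, in which N5 bears O6 and the methylene carbon C7, the two atoms that take up new bonds. The second partner in each case carries a carbon-carbon double bond with a bare methylene end, C3, and a substituted end, C4. In `C[Se][CH:4]=[CH2:3]` the methylseleno group stands on C4; in `C1CC1[CH:4]=[CH2:3]` the cyclopropyl group stands on that carbon. Nothing else differs between the two reactions. The methylseleno member runs as `C=CC[N+:5](=[CH2:7])[O-:6].C[Se][CH:4]=[CH2:3]>>C=CC[N:5]1[CH2:7][C@H:4]([Se]C)[CH2:3][O:6]1`, and the cyclopropyl member as `C=CC[N+:5](=[CH2:7])[O-:6].C1CC1[CH:4]=[CH2:3]>>C=CC[N:5]1[CH2:7][C@H:4](C2CC2)[CH2:3][O:6]1`. C7-C4 and O6-C3 form, C7-N5 and C4-C3 each drop to a single bond, and N5, C7, C4, C3 and O6 make up a product ring of five atoms. The varied group thus sits directly on an atom that gains a bond, and C3 is the neighbouring atom, which gains a bond to O6.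

What does this change do to the barrier? What happens to the bond forming at the group's own carbon, and to the one forming at the neighbouring carbon? How evenly do the two new bonds form, and where does the step end?

Barriers are counted from the separated molecules; unless something else is named they are given in electronic energy, in the gas phase, at ωB97M-V/def2-TZVP//B3LYP-D3(BJ)/def2-SVP. On the barrier of this step, from the cyclopropyl member to the methylseleno member the barrier in electronic energy above the separated molecules at ωB97M-V/def2-TZVP//B3LYP-D3(BJ)/def2-SVP in the gas phase goes down by 3.2 kcal/mol, from 14.3 kcal/mol to 11.1 kcal/mol.

The bond to look at now is C7-C4, at the carbon that carries the varied group. In the optimised structures, C7-C4 at the transition state of the methylseleno member, 2.18 Å, is longer than that bond at the transition state of the cyclopropyl member, 2.14 Å. Then comes O6-C3, at the neighbouring carbon, where O6-C3 at the transition state of the cyclopropyl member, 2.12 Å, is longer than that bond at the transition state of the methylseleno member, 2.08 Å. Distances leave open how much of its change in bond order each new bond has made at the saddle point. By bond order is meant the Wiberg bond order in the IAO basis, at B3LYP-D3(BJ)/def2-SVP. C7-C4 and O6-C3 are about equally far along at the transition state of the methylseleno member, and C7-C4 and O6-C3 are about equally far along at the transition state of the cyclopropyl member. Set side by side, the two members are about the same in the share of its change in bond order that C7-C4 has made and the share of its change in bond order that O6-C3 has made, all at the transition state.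

Where does the step end? In both products the ring is closed and the varied group stands on C4. The calculation finds that the reaction energy in electronic energy between the separate, relaxed molecules of the two sides at ωB97M-V/def2-TZVP//B3LYP-D3(BJ)/def2-SVP in the gas phase for the cyclopropyl member, -33.3 kcal/mol, and that for the methylseleno member, -34.0 kcal/mol, are about the same. For a second computed pair of barriers, the barrier in electronic energy above the separated molecules at B3LYP-D3(BJ)/def2-SVP in the gas phase for the cyclopropyl member, 9.1 kcal/mol, is higher than that for the methylseleno member, 6.4 kcal/mol.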